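Groups on the reacting atoms, read straight off the drawing: `CO[C:8](C)=[C:5]=O.CCC[CH:9]=[O:2]>>CCC[C@@H:9]1[C@:8](C)(OC)[C:5](=O)[O:2]1`. On the ketene side, C8 is the end carbon and carries a methyl group and a methoxy group, and its double bond runs to C5, the central carbon, which has the ketene oxygen as its other double-bond partner and no further substituent. The other molecule is butanal: the carbonyl carbon C9 carries one hydrogen and a propyl chain, and O2 is its carbonyl oxygen. The aldehyde carbonyl adds across the carbon-carbon double bond of the ketene: C8-C9 forms between the ketene end carbon and the aldehyde carbon, and C5-O2 forms between the central ketene carbon and the aldehyde oxygen. C8-C5 drops to a single bond, and C9-O2 drops to a single bond. The product has one new ring of four atoms, three carbons and one oxygen, and that ring is a lactone. C5 now bears O2 beside its carbonyl oxygen, while C8 and C9 are saturated ring carbons and stereocentres, each with the configuration drawn.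

A card (the numbers of one class's reactions, counted together) of this reaction's class rests on 43 reactions that we have computed ourselves; each is, as drawn, a [2+2] cycloaddition of a ketene with a carbonyl compound to a beta-lactone; these reactions all pair dichloroketene, or a ketene with a methyl group and a further group on its end carbon, with an aliphatic aldehyde. Energies are electronic energies at ωB97M-V/def2-TZVP//B3LYP-D3(BJ)/def2-SVP in the gas phase; a barrier counts from the separated molecules. Half of the card's barriers lie under 20.5 kcal/mol, half over it; the middle eight tenths reach from 14.8 kcal/mol to 26.1 kcal/mol. How far the median of the others carries as an estimate, the members show: left out in turn and given it, they are missed by 3.4 kcal/mol on the mean; for 37% of them it lies within two kcal/mol. Without this reaction in the count the card's median, its estimate, is 20.5 kcal/mol. 16.1 kcal/mol is the barrier from this reaction's own calculation. This barrier lies inside the span in which eight of ten of the card's barriers lie. The estimate came out 4.4 kcal/mol too high, a miss larger than the card's mean error of 3.4 kcal/mol. At the saddle point, C8-C9: between 2.11 Å and 2.60 Å in eight of ten of the card's reactions, 2.39 Å by the card's estimate, 2.44 Å in the calculation; C5-O2: between 1.58 Å and 2.08 Å in eight of ten of the card's reactions, 1.86 Å by the card's estimate, 1.90 Å in the calculation.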